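Which bonds change in this step, and what sits at its reacting atoms? In the nitrone `C1C[N+:8]([O-:7])=[CH:6]C1`, a five-membered ring holds N8 and C6: C6 carries one hydrogen and a ring methylene group, N8 carries O7 and a second ring methylene group, with a formal positive charge on N8 and a formal negative charge on O7. In the imine `C[N:4]=[CH2:1]`, a methyl group sits on N4, and C1 is a methylene end. The drawn product is `C[N:4]1[C@H:6]2CCC[N:8]2[O:7][CH2:1]1`. The step drawn here, read from left to right, is a 1,3-dipolar cycloaddition of a nitrone to an imine. Two bonds form, C6-N4 and O7-C1. C6-N8 drops to a single bond, and N4-C1 drops to a single bond. The product has a new five-membered ring, made of N4, C6, N8, O7 and C1, which shares C6-N8 with the ring of the nitrone. C6 is a drawn stereocentre there, and neither N8 nor O7 bears a formal charge. Every structure stays as optimised in the gas phase; a solvent model changes the energy alone; the barriers told here are electronic energies, all at B3LYP-D3(BJ)/def2-SVP; as its zero a barrier has the separated molecules. For this step the calculation gives a barrier of 7.8 kcal/mol in the gas phase and of 9.7 kcal/mol in a conductor-like polarizable continuum model of toluene; that makes a shift of +1.9 kcal/mol. With 63 steps of this class counted, the median of the shifts is +1.9 kcal/mol, and +1.2 kcal/mol to +2.5 kcal/mol is the span of eight in ten; this step is one of the counted; it lies within that span. With a further step of the class in view, the estimate of the barrier in the conductor-like model of toluene is the value in the gas phase plus 1.9 kcal/mol, in most cases within 0.7 kcal/mol, the span's greatest distance from the median; such a margin leaves the continuum model's own error aside. Put to this step, the rule gives 7.8 kcal/mol plus 1.9 kcal/mol, or 9.7 kcal/mol: to the tenth the barrier computed in the conductor-like model of toluene; with nothing added the gap would be 1.9 kcal/mol.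

How often such an estimate holds was counted on some computed cases of the class; for further cases it may hold less often.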